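The forecaster thought of the oxygen on selenium at once, and of what it might do to a nearby hydrogen. The reaction as drawn is `COCC[C:5](C)([CH3:9])[Se@:3](C)=[O:7]>>COCC[C:5](C)=[CH2:9].C[Se:3][OH:7]`.

The step drawn here, read from left to right, is a selenoxide syn elimination.

In the reactant, Se3 carries a methyl group and O7 and is bonded to C5. That carbon bears two methyl groups, of which C9 is one, and a methoxyethyl chain. On the product side stand `[CH2:9]=[C:5](C)CCOC` and `C[Se:3][OH:7]`. Reading across the arrow, H9-O7 forms, H9-C9 and C5-Se3 break, C9-C5 rises to a double bond, and Se3-O7 drops to a single bond. Se3 keeps its methyl group and stays bonded to O7, which now carries the former H9.

The forecaster pictured a cyclic transition state with O7 taking H9 from C9. It expected H9 to lie between C9 and O7 at the saddle point, with the new H9-O7 bond still long. The forecaster reasoned that C5-Se3 would be stretched as the double bond between C5 and C9 began to form. The forecaster concluded that the transition state should be central because C5-Se3 would be only partly broken and H9 would sit between its two partners. On the energy, the forecaster reasoned that a tertiary C5 would make the carbon-selenium bond weak. The forecaster argued that selenium would tolerate the low oxidation state of the leaving fragment. It expected long, soft bonds to break at a small enthalpic cost. The forecaster judged the step facile and allowed a slight extra lowering from the tertiary centre.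

The calculation locates a saddle point with a single imaginary frequency of 1127i cm-1. Within that mode, of the stretching of the three forming and breaking bonds in the imaginary mode, H9-O7 makes up 52%. On the side of the carbon that gives up the hydrogen, of the stretching of the three forming and breaking bonds in the imaginary mode, H9-C9 makes up 48%. For the heavy-atom bond, of the stretching of the three forming and breaking bonds in the imaginary mode, C5-Se3 makes up 0%.

The distances of the optimised structure come next, beginning on the oxygen side. The new bond to oxygen ends as H9-O7 at 0.98 Å at the product end of the path. The saddle point itself has H9-O7 at 1.28 Å at the transition state. The forecast of 1.32 Å for H9-O7 turned out 0.04 Å too long, which counts as a hit.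

The bond that gives up the hydrogen runs from H9-C9 at 1.10 Å at the reactant end of the path to H9-C9 at 1.33 Å at the transition state.

The carbon-selenium bond comes next. It measures C5-Se3 at 2.07 Å at the reactant end of the path, and the computed saddle point has C5-Se3 at 2.55 Å at the transition state. The forecast of 2.48 Å for C5-Se3 turned out 0.07 Å too short, which counts as a hit.

Distances give one view of the saddle point, and electron counts give another. Bond orders are Wiberg bond orders in the IAO basis and charges are IAO charges, at B3LYP-D3(BJ)/def2-SVP. The two bonds to the migrating hydrogen appear as H9-O7 with a bond order of 0.41 at the transition state and H9-C9 with a bond order of 0.49. The two bonds of the carbon framework appear as C5-Se3 with a bond order of 0.40 and C9-C5 with a bond order of 1.32. Set against the two ends of the path, H9-O7 has made 51% of its change in bond order, and H9-C9 has made 47% of its change in bond order. At the transition state, H9-O7 and H9-C9 are about equally far along. For the carbon-selenium bond, C5-Se3 has made 49% of its change in bond order at the transition state. On average the three forming and breaking bonds stand at 49% of their change in bond order, and the structure has a synchronicity of 0.98 at the transition state. As to the position of the saddle point on the path, the blind forecast that the transition state would be central holds: the saddle point is central. Along the path the bonds change in one stage.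

The charges describe the same structure atom by atom. Selenium carries 1.05 e on Se3 at the reactant end of the path and then 0.68 e on Se3 at the transition state. The oxygen carries -0.89 e on O7 at the reactant end of the path and then -0.73 e on O7 at the transition state. The tertiary carbon carries -0.07 e on C5 at the reactant end of the path and then 0.05 e on C5 at the transition state.

Energy is the remaining question. Unless something else is named, an energy here is an enthalpy at B3LYP-D3(BJ)/def2-TZVP on geometries from B3LYP-D3(BJ)/def2-SVP in the gas phase and a barrier is counted from the minimum at the reactant end of the path. The overall step comes out with a reaction energy of -5.1 kcal/mol at B3LYP-D3(BJ)/def2-TZVP//B3LYP-D3(BJ)/def2-SVP in the gas phase, in enthalpy, between the minima at the two ends of the path. The climb to the saddle point comes out as a barrier of 17.0 kcal/mol at B3LYP-D3(BJ)/def2-TZVP//B3LYP-D3(BJ)/def2-SVP in the gas phase, in enthalpy, above the minimum at the reactant end of the path. The blind forecast of 21.0 kcal/mol for the barrier in enthalpy above the minimum at the reactant end of the path at B3LYP-D3(BJ)/def2-TZVP//B3LYP-D3(BJ)/def2-SVP in the gas phase turned out 4.0 kcal/mol too high.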